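`[CH3:1][OH:9].COC(OC)[C:5](C1CC1)=[O:3]>>[CH2:1]=[O:9].COC(OC)[C@H:5](C1CC1)[OH:3]`

`[CH3:1][OH:9].Fc1ccc([C:5](C2CC2)=[O:3])cc1>>[CH2:1]=[O:9].Fc1ccc([C@H:5](C2CC2)[OH:3])cc1`

The two reactions drawn here belong to one class: read from left to right, each is an uncatalysed transfer of two hydrogens from an alcohol to a carbonyl group.

Same in the dimethoxymethyl member and the 4-fluorophenyl member: the alcohol is methanol, with C1 as its carbon and O9 as its oxygen, and its partner is a ketone with C5 as the carbonyl carbon and O3 as the carbonyl oxygen. A cyclopropyl group sits on C5 in both. H1 starts on C1 and H9 starts on O9. Bond changes, as drawn, for both members: H1-C5 forms and H9-O3 forms, while H1-C1 breaks and O9-H9 breaks. C1-O9 rises to a double bond, and C5-O3 drops to a single bond. The one thing that differs is the second group on C5, so it sits directly on a reacting atom, the carbon that takes up H1. In the dimethoxymethyl member, that group is bonded to C5 through a carbon carrying two methoxy groups and one hydrogen. In the 4-fluorophenyl member, it is a benzene ring bonded to C5 through a ring carbon, with fluorine para to that carbon. Products: methanol becomes formaldehyde in both, and each ketone becomes a secondary alcohol, with C5 now carrying the former H1, the cyclopropyl group, the member's own group and a hydroxyl made of O3 and H9.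

The two barriers have one kind of zero: the separated molecules; each structure is the one optimised in the gas phase, and the solvent model is laid on it by a single point; electronic energy and the level B3LYP-D3(BJ)/def2-SVP hold for every barrier here; no lower barrier is named where the two lie within 1.0 kcal/mol.

The barriers in the gas phase are 20.6 kcal/mol for the dimethoxymethyl member and 25.7 kcal/mol for the 4-fluorophenyl member, a gap of 5.1 kcal/mol with the dimethoxymethyl member as the lower.

In a conductor-like polarizable continuum model of toluene the barrier is 22.2 kcal/mol for the dimethoxymethyl member and 27.2 kcal/mol for the 4-fluorophenyl member; the dimethoxymethyl member's is the lower by 5.0 kcal/mol.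

The barriers move by +1.6 kcal/mol for the dimethoxymethyl member and by +1.5 kcal/mol for the 4-fluorophenyl member between the gas phase and the conductor-like model of toluene: the gap (the 4-fluorophenyl member's barrier less the dimethoxymethyl member's) goes from +5.1 kcal/mol to +5.0 kcal/mol and so moves by 0.1 kcal/mol.

Taking the counted pairs of the class together, 250 pairs of 226 reactions, a barrier's move has a median size of 1.4 kcal/mol, a gap's move one of 0.2 kcal/mol, and eight of ten gaps move by no more than 0.5 kcal/mol; of the 136 pairs whose gap is called in the gas phase, the order is kept in the conductor-like model of toluene by 121, turned round by none and too close to call for 15; this pair is among those counted.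

With a further pair of the class in view, take the gap in the gas phase as the estimate of the gap in the conductor-like model of toluene, usually to within 0.5 kcal/mol; against a gap's 0.2 kcal/mol, a barrier's own median move is 1.4 kcal/mol: twice as much or more; how true the continuum model is lies outside these numbers.

The gap of this pair moves by 0.1 kcal/mol, which lies within the 0.5 kcal/mol of eight in ten; the dimethoxymethyl member has the lower barrier in the gas phase and in the conductor-like model of toluene alike: the order holds.

How often such an estimate holds was counted on some computed cases of the class; for further cases it may hold less often.

The gas-phase barriers are better taken from ωB97M-V/def2-TZVP, which on the same geometries gives 30.2 kcal/mol for the dimethoxymethyl member and 34.5 kcal/mol for the 4-fluorophenyl member.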